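Given `CC=[C:4]=[O:9].CC(C)(C)[CH:8]=[C:6]=O>>C/C=[C:4]1\[O:9][C:6](=O)[C@H:8]1C(C)(C)C`, which bonds have to be made and changed, and how high is the barrier of this step?

Two bonds have to be made, C8-C4 and C6-O9, while C8-C6 drops to a single bond and C4-O9 drops to a single bond. The step drawn here, read from left to right, is a [2+2] cycloaddition of two ketenes to a 4-alkylidene beta-lactone (the diketene type).

Take the two molecules in turn. `CC=[C:4]=[O:9]` is methylketene: C4 is the central carbon of its ketene unit, doubly bonded to O9 on one side and, on the other, to a carbon that carries a methyl group and a hydrogen. `CC(C)(C)[CH:8]=[C:6]=O` is tert-butylketene: C6 is the central carbon of its ketene unit, doubly bonded to its own oxygen and to C8, and C8 carries a hydrogen and the tert-butyl group.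

Four atoms are involved in the change, C4 and O9 from methylketene, C6 and C8 from tert-butylketene. In the new carbon-carbon bond, C8-C4, the end carbon of tert-butylketene is joined to the central carbon of methylketene. In the new carbon-oxygen bond, C6-O9, the oxygen of methylketene is joined to the central carbon of tert-butylketene. Two double bonds stay as drawn: the one from C4 to the carbon bearing the methyl group, and the one from C6 to its own oxygen.

What is new in `C/C=[C:4]1\[O:9][C:6](=O)[C@H:8]1C(C)(C)C` is a four-membered ring of C4, O9, C6 and C8: C4 bears the ethylidene double bond outside the ring, C6 bears the carbonyl oxygen, and C8, a stereocentre as drawn, bears a hydrogen and the tert-butyl group.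

The geometries come from B3LYP-D3(BJ)/def2-SVP; the barriers, electronic energies in the gas phase, count from the separated molecules. Between B3LYP/def2-SVP and B3LYP-D3(BJ)/def2-SVP this step's barrier moves by -6.7 kcal/mol: from 24.5 kcal/mol to 17.8 kcal/mol. Of its class 266 steps are computed alike: for them that move has a median of -6.1 kcal/mol, and eight of ten lie between -7.6 kcal/mol and -4.8 kcal/mol: this step lies inside that span. The barrier at B3LYP/def2-SVP with the class's median added came within 1.5 kcal/mol of the barrier at B3LYP-D3(BJ)/def2-SVP in eight of ten or more of these steps: allow for as much on a next step of the class. Tried on this step: 18.4 kcal/mol expected, 17.8 kcal/mol found at B3LYP-D3(BJ)/def2-SVP: off by 0.6 kcal/mol, inside the allowance.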